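In `COC(=O)c1ccc(C[CH2:7][C:2](=O)[CH:9]=[N+:5]=[N-:1])cc1>>COC(=O)c1ccc(C[CH2:7][CH:9]=[C:2]=O)cc1.[N:5]#[N:1]`, C7-C9 forms, C7-C2 breaks and C9-N5 breaks. C7 moves from C2 onto the neighbouring carbon C9, and C9 parts from the nitrogen pair N5 and N1. The reactant is a diazoketone in which the carbonyl carbon C2 bears its oxygen and stands between C7 and C9. C9 carries one hydrogen and the diazo group: N5, with a positive formal charge, is bonded to C9 and to the terminal N1, which has a negative formal charge. C7 is a methylene group with two hydrogens. Its other neighbour is a further methylene group, and that one is attached to a benzene ring. The ring position opposite this chain holds a methyl ester group. C2-C9 rises to a double bond, which makes the organic product a ketene: C2 now bears C9 and the oxygen, and C9 bears C7 and its hydrogen. N5-N1 becomes a triple bond in the released dinitrogen. We have computed 47 reactions of this reaction's class ourselves and counted them into a card (a summary in numbers, counted over reactions of one class); as drawn, each of them is a Wolff rearrangement; they all start from a diazoketone whose carbonyl carbon is bound to a CH2 group or a saturated CH group. All energies here are electronic, at ωB97M-V/def2-TZVP//B3LYP-D3(BJ)/def2-SVP in the gas phase, and a barrier is measured from the minimum at the reactant end of the path. On the card the middle eight tenths of the barriers run from 32.7 kcal/mol to 37.0 kcal/mol, around a median of 33.9 kcal/mol. With each member left out in turn, the median of the others misses its barrier by 1.4 kcal/mol on the mean and comes within two kcal/mol for 81% of them. Without this reaction in the count the card's median, its estimate, is 33.9 kcal/mol. Computed, this reaction's barrier comes to 35.1 kcal/mol. Among the card's barriers this one lies inside the span that holds eight of ten. The estimate came out 1.2 kcal/mol too low, a miss about as large as the card's mean error of 1.4 kcal/mol. At the saddle point, C7-C9: between 2.21 Å and 2.28 Å in eight of ten of the card's reactions, 2.24 Å by the card's estimate, 2.22 Å in the calculation; C7-C2: between 1.59 Å and 1.66 Å in eight of ten of the card's reactions, 1.61 Å by the card's estimate, 1.60 Å in the calculation; C9-N5: between 2.09 Å and 2.22 Å in eight of ten of the card's reactions, 2.16 Å by the card's estimate, 2.14 Å in the calculation.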